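One bond has to be made in `COC(=O)C[C:7](/[CH:5]=[N:6]/C)=[N+:4]=[N-:2]>>COC(=O)C[c:7]1[cH:5][n:6](C)[n:2][n:4]1`: N6-N2 forms, and no bond is drawn as breaking. The remaining work is a change of order along the chain between those two nitrogens: N6-C5 drops to a single bond, C5-C7 gains double-bond character, C7-N4 drops to a single bond, and N4-N2 ends as a ring bond.

Which atoms are the ends of that chain? N6 is the imine nitrogen, doubly bonded to C5 and bearing a methyl group. N2 is the terminal diazo nitrogen, drawn with a formal negative charge. N4, next to it, is drawn with a formal positive charge and is doubly bonded to C7. Read from one end, the chain runs N6, C5, C7, N4, N2: five atoms, with the two ends unjoined in the reactant.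

What does joining them make? N6 and N2 are the ends of one chain, so a bond between them closes a ring. The product's ring has five members, three nitrogens and two carbons, and it is a triazole. No atom enters or leaves: the product is an isomer of the reactant.

Where do the substituents end up? The methyl group stays on N6, which becomes a ring nitrogen. The side chain, a methylene carrying the methyl ester, stays on C7. C5 keeps its hydrogen. N2 and N4 carry no substituent in the product. None of the ester group's bonds is among those that change.

How high is the saddle point between these two structures?

No structure was relaxed in a solvent: each number there rests on single points at the gas-phase geometries and is set against the gas phase; energies are electronic, at B3LYP-D3(BJ)/def2-SVP, the barrier counted from the minimum at the reactant end of the path; 0.5 kcal/mol or less counts as about the same.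

The calculation finds for this ring closure a barrier of 6.7 kcal/mol in the gas phase.

With the conductor-like model, acetonitrile raises the barrier by 1.0 kcal/mol; toluene raises it by 0.6 kcal/mol.

With SMD, acetonitrile raises the barrier by 0.5 kcal/mol; toluene lowers it by 0.2 kcal/mol: both count as about the same as in the gas phase.

The two continuum models part most for toluene: SMD gives a barrier 0.8 kcal/mol lower than the conductor-like model.

The charges are IAO charges.

The labelled atoms are N6 and C5 of the imine, C7, the diazo carbon bearing the side chain, and N4 and N2, the two diazo nitrogens; at them N6-N2 forms, N6-C5 drops to a single bond, C5-C7 gains double-bond character, C7-N4 drops to a single bond and N4-N2 becomes a ring bond.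

The labelled atoms bear 0.21 e less charge, whatever its sign, at the transition state than at the reactant end of the path.

Of every 100 steps computed alike whose labelled atoms bear over 0.10 e less charge, signs aside, at the transition state, acetonitrile in the conductor-like model lowers the barrier in 30, leaves it about the same in 35 and raises it in 35: this step is one of the 35 with the higher barrier; in SMD acetonitrile leaves this step's barrier about the same.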